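On seeing `[NH:4]=[CH2:9].CN(C)/[C:8](=[N:2]/[H])[CH2:5]C>>CN(C)[C:8]#[N:2].C[CH2:5][CH2:9][NH2:4]`, the forecaster thought of a group transfer through a cyclic array of atoms. In the drawing, C8 carries the dimethylamino group, the ethyl group through C5, and N2 with its H2. Two bonds form, C9-C5 and N4-H2, and two break, C5-C8 and H2-N2. The reacting atoms form a ring of six atoms. The drawn C8-N2 double bond becomes a triple bond, and C9-N4 drops to a single bond. One product keeps C8, N2 and the dimethylamino group, and the other joins the ethyl group to C9 and N4.

The forecaster reasoned that the cost would lie in stretching a carbon-carbon single bond while the hydrogen migrated. It judged the pericyclic breaking of such a bond to be intrinsically expensive, since carbon orbitals were directional and the migrating carbon had to bridge two centres. The dimethylamino group on C8 should help by stabilising the developing triple bond. The formation of that triple bond should add a strong pull. The forecaster concluded that the barrier should sit below that of a purely hydrocarbon version, yet the price of the carbon-carbon bond should remain. For the saddle point it pictured C5 roughly midway between C8 and C9. The forecaster expected both partial carbon-carbon bonds to be long, with the breaking bond slightly the shorter. C5 should still be more attached to C8, whose triple bond would be incomplete. The forecaster reasoned that a reaction with such a pull should have no late transition state; it concluded that the saddle point should be central.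

Partner A is `[H]/[N:2]=[C:8](\[CH2:5]C)N(C)C`, which bears H2, N2, C5 and C8, and partner B is `[CH2:9]=[NH:4]`, which bears N4 and C9. The saddle point of the calculation carries a single imaginary frequency of 704i cm-1, and the path has a single stage. The carbon skeleton is the place to begin. The breaking bond starts as C5-C8 measuring 1.52 Å at the reactant end of the path. In the optimised saddle point the calculation has C5-C8 measuring 2.08 Å at the transition state, and the forecast of 2.15 Å for C5-C8 came out 0.07 Å too long, which counts as a hit. The forming bond comes to C9-C5 measuring 1.54 Å at the product end of the path. At the saddle point the same pair of atoms appears as C9-C5 measuring 2.30 Å at the transition state. The forecast of 2.22 Å for C9-C5 came out 0.08 Å too short, which counts as a hit. The hydrogen is the next matter, and it starts out as H2-N2 measuring 1.02 Å at the reactant end of the path. At the saddle point its two contacts are H2-N2 measuring 1.49 Å at the transition state and N4-H2 measuring 1.12 Å. The new bond to nitrogen comes to N4-H2 measuring 1.02 Å at the product end of the path.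

Lengths alone leave open how far each bond has travelled. Charges are IAO charges and bond orders are Wiberg bond orders in the IAO basis, at B3LYP-D3(BJ)/def2-SVP. The carbon framework shows C9-C5 with a bond order of 0.35 at the transition state and C5-C8 with a bond order of 0.44. The two bonds to hydrogen show N4-H2 with a bond order of 0.63 and H2-N2 with a bond order of 0.27. The two bonds that only change their order show C8-N2 with a bond order of 2.31 and C9-N4 with a bond order of 1.51. C9-C5 has made 35% of its change in bond order, and C5-C8 has made 55% of its change in bond order. For the hydrogen, N4-H2 has made 69% of its change in bond order, and H2-N2 has made 72% of its change in bond order. On average the four forming and breaking bonds stand at 58% of their change in bond order. On the place of the saddle point along the path, the blind forecast that the transition state would be central holds: the saddle point is central.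

The motion across the saddle point is carried chiefly by the hydrogen: H2-N2 makes up 53% of the stretching of the four forming and breaking bonds in the imaginary mode. Charge passes between the two molecules as well, and partner A has taken up 0.08 e of charge at the transition state. Among the frontier orbitals, the gap from the HOMO of partner A to the LUMO of partner B at B3LYP-D3(BJ)/def2-SVP, 5.4 eV, is smaller than the gap from the HOMO of partner B to the LUMO of partner A at B3LYP-D3(BJ)/def2-SVP, 8.1 eV.

Energy is the last question. Unless something else is named, an energy here is an electronic energy at ωB97M-V/def2-TZVP on geometries from B3LYP-D3(BJ)/def2-SVP in the gas phase, and a barrier is counted from the separated molecules. Bringing each partner to its saddle-point geometry has its own price, and the electronic distortion energy of partner B at B3LYP-D3(BJ)/def2-SVP in the gas phase, 6.9 kcal/mol, is smaller than that of partner A, 109.8 kcal/mol. The 109.8 kcal/mol of electronic energy to distort partner A, the 6.9 kcal/mol of electronic energy to distort partner B and the electronic interaction energy of -46.9 kcal/mol between them add up to the barrier of 69.8 kcal/mol in electronic energy above the separated molecules at B3LYP-D3(BJ)/def2-SVP in the gas phase. Across the whole step the calculation has a -3.5 kcal/mol reaction energy in electronic energy between the separate, relaxed molecules of the two sides at ωB97M-V/def2-TZVP//B3LYP-D3(BJ)/def2-SVP in the gas phase. The height of the pass itself depends on the functional and basis set applied to the same structures. Keeping the structures of the saddle point and of the minima on both sides as B3LYP-D3(BJ)/def2-SVP gave them, the barrier in electronic energy above the separated molecules in the gas phase is 69.8 kcal/mol at B3LYP-D3(BJ)/def2-SVP, 77.0 kcal/mol at M06-2X/def2-TZVP and 79.4 kcal/mol at ωB97M-V/def2-TZVP. The blind forecast of 43.0 kcal/mol for the barrier in electronic energy above the separated molecules at ωB97M-V/def2-TZVP//B3LYP-D3(BJ)/def2-SVP in the gas phase came out 36.4 kcal/mol too low.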